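Let us put the reactant on the board, `C[C:5]1=[C:3](O)[NH:6][CH2:1][CH2:9]O1`, and read it as drawn. It is a six-membered ring. C5 carries a methyl group and the ring oxygen, and it is joined by a double bond to C3. C3 carries a hydroxyl group and the ring nitrogen N6, which bears a hydrogen. From N6 we go on to the methylene C1, then to the methylene C9, and C9 is tied to the ring oxygen, which takes us back to C5. Next to it we draw the product, `C[C@:5]1(/[C:3](O)=[NH+:6]\[CH2-:1])O[CH2:9]1`. Here C9, C5 and the oxygen make a three-membered ring, C1 hangs on N6 as a terminal methylene with a formal negative charge, C3-C5 has dropped to a single bond, and N6 is drawn positive with a double bond to C3. So C9-C5 forms and C9-C1 breaks, while the oxygen keeps both of its carbon neighbours throughout.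

What would one say from these drawings alone? The forecaster reasoned that nothing in the product pays back what is spent. It expected the barrier to be very high. The forecaster pictured C9 swinging around the oxygen as a pivot toward C5. It reasoned that C9-C1 should stretch before C9 could come close enough to C5 to bond. From that the forecaster inferred that the transition state would be late. It also expected a path in two stages, one of stretching and one of closing.

Now we walk the path. A word on conventions as we start: what follows is electronic energy at B3LYP-D3(BJ)/def2-SVP in the gas phase wherever nothing else is named, with each barrier counted from the minimum at the reactant end of the path. And for the bonds, the bond orders are of Wiberg's kind, in the IAO basis.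

We begin near the reactant end of the stretch and look at the two distances from C9, one to C1 and one to C5: at 4% of the stretch of the path in which the bonds change the electronic energy at B3LYP-D3(BJ)/def2-SVP in the gas phase is 28.9 kcal/mol above the minimum at the reactant end of the path, with C9-C5 at 2.22 Å (bond order 0.03), C9-C1 at 1.88 Å (0.89).

Where does the top lie? In the calculation the transition state comes at 71% of the stretch of the path in which the bonds change. What has to be paid to get there is a barrier in electronic energy above the minimum at the reactant end of the path at B3LYP-D3(BJ)/def2-SVP in the gas phase that comes to 86.0 kcal/mol. On the same geometries, the second level yields a barrier in electronic energy above the minimum at the reactant end of the path at ωB97M-V/def2-TZVP//B3LYP-D3(BJ)/def2-SVP in the gas phase that comes to 90.8 kcal/mol. On the height, then, the blind forecast of 75.0 kcal/mol for the barrier in electronic energy above the minimum at the reactant end of the path at B3LYP-D3(BJ)/def2-SVP in the gas phase was 11.0 kcal/mol too low.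

Next we step just past the top and look at the same two contacts of C9 again: at 75% of the stretch of the path in which the bonds change the electronic energy at B3LYP-D3(BJ)/def2-SVP in the gas phase is 85.6 kcal/mol above the minimum at the reactant end of the path, with C9-C5 at 1.84 Å (bond order 0.56), C9-C1 at 2.64 Å (0.30).

How do the two bonds share the stretch? For the bond that breaks, C9-C1 is half changed at 59% of the stretch of the path in which the bonds change. For the bond that forms, C9-C5 is half changed at 70% of that stretch. As to the sequence, the blind forecast that C9-C1 would change before C9-C5 along the path has the numbers leaning in its favour: they put C9-C1 ahead, though not by enough on every measure for a firm call.

Two questions remain on the board, the place of the transition state and the shape of the path. The forecast that the transition state would be late does not hold: judged by how far the bond changes have come, the transition state is central. Regarding the shape, the forecast that the path would run in two stages does not hold: the path has a single stage.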